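The bonds to be made and broken can be read from the labelled reaction `O=[S:3]1(=O)[CH2:9][CH:1]=[C:5](C2CCCC2)[CH2:7]1>>O=[S:3]=O.C1CCC([C:5]([CH:1]=[CH2:9])=[CH2:7])C1`. Two bonds break, C9-S3 and C7-S3, and both belong to the sulfur atom S3. No new connection between atoms is made: C9-C1 rises to a double bond, C5-C7 rises to a double bond, and C1-C5 drops to a single bond. The reactant is a five-membered ring of S3, C9, C1, C5 and C7, a cyclic sulfone whose one ring double bond joins C1 and C5. S3 carries two oxygen atoms as well as its two ring carbons, and the sulfur-oxygen bonds remain, so S3 leaves with both oxygens as sulfur dioxide. The four carbons C9, C1, C5 and C7 stay linked in that sequence and end up as the open chain of a conjugated diene with methylene ends at C9 and C7. C5 bears the cyclopentyl group, and C1 bears a hydrogen. The two sulfur-carbon bonds therefore differ as drawn: C7 is bonded to the substituted carbon C5, whereas C9 is bonded to C1. None of the bonds within the cyclopentyl ring changes. One molecule goes in, two come out, and neither side carries a formal charge. The question is how high the saddle point stands on the way from the sulfone to the two products. No structure was relaxed in a solvent: each number there rests on single points at the gas-phase geometries and is set against the gas phase; energies are electronic, at B3LYP-D3(BJ)/def2-SVP, the barrier counted from the minimum at the reactant end of the path; 0.5 kcal/mol or less counts as about the same. On the path from the sulfone to the two fragments, the calculation finds a barrier of 19.2 kcal/mol in the gas phase. In the conductor-like model acetonitrile raises the barrier by 1.4 kcal/mol and toluene raises it by 0.9 kcal/mol. In SMD acetonitrile raises the barrier by 1.5 kcal/mol and toluene raises it by 1.0 kcal/mol. For each solvent the two continuum models, the conductor-like one and SMD, give barriers within 0.5 kcal/mol of each other. The charges are IAO charges. The labelled atoms are the sulfur S3 and the four carbons C9, C1, C5 and C7 of the drawn ring, where C9-S3 and C7-S3 break, C9-C1 and C5-C7 rise to double bonds, and C1-C5 drops to a single bond. At the transition state the labelled atoms bear 0.64 e less charge, signs aside, than at the reactant end of the path. Of every 100 steps computed alike whose labelled atoms bear over 0.10 e less charge, signs aside, at the transition state, acetonitrile in the conductor-like model lowers the barrier in 31, leaves it about the same in 36 and raises it in 33: this step is one of the 33 with the higher barrier; in SMD acetonitrile raises this step's barrier. B3LYP-D3(BJ)/def2-SVP puts this step's gas-phase barrier too low: on the same geometries ωB97M-V/def2-TZVP gives 34.6 kcal/mol.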